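Trust nothing that the drawing cannot show, and start with the drawing. `C/[N+:5]([CH2-:8])=[CH:3]/c1ccc(F)cc1.C[C:2]#[CH:9]>>C[N:5]1[CH2:8][C:2](C)=[CH:9][C@@H:3]1c1ccc(F)cc1` In the left-hand partner, N5 carries a methyl group, a formal positive charge and two carbons. C3 is joined to N5 by a double bond and bears one hydrogen and a para-fluorophenyl group. C8 is a methylene end with a formal negative charge. In the other partner, C2 bears a methyl group, C9 bears one hydrogen, and a triple bond joins the two.

Now read across to the right-hand side. The ring there holds five atoms, one nitrogen and four carbons. Two bonds form, C3-C9 and C8-C2. C3-N5 drops to a single bond. C9-C2 is drawn triple on the left and double on the right. The methyl group of C2 and the para-fluorophenyl group of C3 both stay on their carbons in the ring.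

As drawn, from left to right, this step is a 1,3-dipolar cycloaddition of an azomethine ylide to an alkyne.

A name is only a name, and the calculation has to speak for this path. Three things stay open: where the transition state lies, how high it stands, and what the two forming bonds measure along the way. Some terms need fixing at the outset. By bond order is meant the Wiberg bond order in the IAO basis. Unless something else is named, barriers are counted from the complex of the two partners and given in electronic energy, in the gas phase, at B3LYP-D3(BJ)/def2-SVP.

Where on the path does the transition state lie? In the calculation, 27% of the stretch of the path in which the bonds change lies before the transition state. How far have the bond changes come at that point? Judged by how far the bond changes have come at the transition state, 22% on average (under 40% early, over 60% late), the transition state is early; the per cent of the stretch says where it lies on the way, which is another measure. Along the path the bonds change in one stage.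

How high does that transition state stand above the complex of the two partners? The computed path has a barrier of 7.1 kcal/mol at B3LYP-D3(BJ)/def2-SVP in the gas phase, in electronic energy, above the complex of the two partners. A second opinion comes to a barrier of 7.7 kcal/mol at ωB97M-V/def2-TZVP//B3LYP-D3(BJ)/def2-SVP in the gas phase, in electronic energy, above the complex of the two partners.

What do C3-C9 and C8-C2 measure at the middle of the stretch? The calculation finds that the point at 50% of the stretch of the path in which the bonds change has an electronic energy at B3LYP-D3(BJ)/def2-SVP in the gas phase of 0.9 kcal/mol below the complex of the two partners, with 2.23 Å for C3-C9 (bond order 0.49), 2.11 Å for C8-C2 (0.56).

Look again at C3 and C9, and at C8 and C2: what do they measure near the close of the stretch? Along the computed path, the point at 96% of that stretch has an energy of -56.7 kcal/mol, with 1.70 Å for C3-C9 (bond order 0.91), 1.57 Å for C8-C2 (0.96). The point at 96% of that stretch is not the path's end: its energy stands 19.0 kcal/mol above the minimum at the product end of the path. The step as a whole carries a -75.7 kcal/mol reaction energy at B3LYP-D3(BJ)/def2-SVP in the gas phase, in electronic energy, between the minima at the two ends of the path.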